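Student: Which bonds have to be made and broken in `C[Si](C)(C)C[CH2:6][CH2:2][O:3][C:7](C)=[O:9]>>C[C:7]([OH:9])=[O:3].C[Si](C)(C)C[CH:6]=[CH2:2]`?

Tutor: H6-O9 is the one bond to make, and H6-C6 and C2-O3 are the two to break. The step drawn here, read from left to right, is an ester pyrolysis (syn elimination of an acid from a carboxylic or carbonic ester). On the left stands a single molecule, `C[C:7](=[O:9])[O:3][CH2:2][CH2:6]C[Si](C)(C)C`, an acetate ester. O3 is its ester oxygen, bonded to C2 and to the carbonyl carbon C7, and O9 is the carbonyl oxygen on C7, which also carries a methyl group. C2 is a methylene carbon that bears only hydrogens besides O3 and C6. C6 is a second methylene carbon, the one that bears H6, and its remaining substituent is a further methylene group bonded to a silicon atom with three methyl groups. On the right stand two molecules. The first, `C[C:7](=[O:3])[OH:9]`, is acetic acid, with the former H6 on its hydroxyl oxygen O9 and with O3 as its carbonyl oxygen. The second, `[CH2:2]=[CH:6]C[Si](C)(C)C`, is allyltrimethylsilane, with C2 as its terminal methylene carbon. C6-C2 rises to a double bond, O3-C7 rises to a double bond, and C7-O9 drops to a single bond. At the transition state, H6, C6, C2, O3, C7 and O9 form a ring of six atoms.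

One set of geometries, optimised at B3LYP-D3(BJ)/def2-SVP, serves both levels; a reaction energy is the difference between the separate, relaxed molecules of the two sides; the energies are electronic, in the gas phase. From B3LYP-D3(BJ)/def2-SVP to B3LYP-D3(BJ)/def2-TZVP this step's reaction energy goes from 18.9 kcal/mol to 12.9 kcal/mol, a shift of -6.0 kcal/mol. Among the 220 steps counted for this class, the same change of level shifts the reaction energy by -5.3 kcal/mol in the median, by -6.3 kcal/mol to -4.7 kcal/mol in eight of ten; this step is among those counted and lies inside that span. On a further step of the class, the class's rule gives its reaction energy at B3LYP-D3(BJ)/def2-TZVP as the one at B3LYP-D3(BJ)/def2-SVP less 5.3 kcal/mol, with a margin of 1.0 kcal/mol, as far as that span reaches from the median; that margin is on the change of level alone. Worked on this step, 18.9 kcal/mol less 5.3 kcal/mol makes 13.6 kcal/mol; the calculation at B3LYP-D3(BJ)/def2-TZVP has 12.9 kcal/mol; 0.7 kcal/mol apart, inside the margin.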